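In `CO[CH2:4][CH2:9][O:2][C:5](SC)=[S:3]` the carbon C4 bears a methoxy group and the hydrogen H4, and its neighbour C9 is a methylene carbon joined through O2 to C5. C5 also bears a methylthio group and the doubly bonded sulfur S3. The step gives `[CH2:9]=[CH:4]OC` and `CS[C:5](=[O:2])[SH:3]`. H4-S3 forms, H4-C4 breaks and C9-O2 breaks. C4-C9 rises to a double bond, O2-C5 rises to a double bond, and C5-S3 drops to a single bond. The reacting atoms form a ring of six atoms at the transition state.

The forecaster reasoned that S3 would take H4 while the xanthate leaves from C9. It expected the eclipsed arrangement about the chain to be cheap for an unbranched substrate. The forecaster thought that the methoxy group on C4 should stabilise the developing double bond, and that this help would bring the barrier below that of a simple primary substrate. For the reaction energy, the forecaster argued that the change from thiocarbonyl to carbonyl should pay for the bonds given up, but it expected the thiol form of the product to leave the balance slightly uphill.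

The convention comes before any energy: unless something else is named, an energy here is an electronic energy at ωB97M-V/def2-TZVP on geometries from B3LYP-D3(BJ)/def2-SVP in the gas phase, and a barrier is counted from the reactant at its lowest located minimum. For the climb to the saddle point the calculation gives a 45.4 kcal/mol barrier in electronic energy above the reactant at its lowest located minimum at ωB97M-V/def2-TZVP//B3LYP-D3(BJ)/def2-SVP in the gas phase. On the height of the climb, the blind forecast of 31.0 kcal/mol for the barrier in electronic energy above the reactant at its lowest located minimum at ωB97M-V/def2-TZVP//B3LYP-D3(BJ)/def2-SVP in the gas phase came out 14.4 kcal/mol too low. For the balance of the two sides the calculation gives a reaction energy of 6.4 kcal/mol in electronic energy between the separate, relaxed molecules of the two sides at ωB97M-V/def2-TZVP//B3LYP-D3(BJ)/def2-SVP in the gas phase. On this quantity, the blind forecast of 4.0 kcal/mol for the reaction energy in electronic energy between the separate, relaxed molecules of the two sides at ωB97M-V/def2-TZVP//B3LYP-D3(BJ)/def2-SVP in the gas phase came out 2.4 kcal/mol too low.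

The same saddle point can be evaluated with other functionals and basis sets, and on this one geometry the barrier in electronic energy above the reactant at its lowest located minimum in the gas phase comes to 39.4 kcal/mol at B3LYP-D3(BJ)/def2-SVP, 48.7 kcal/mol at M06-2X/def2-SVP, 47.5 kcal/mol at M06-2X/def2-TZVP, 42.1 kcal/mol at PBE0-D3(BJ)/def2-SVP and 45.4 kcal/mol at ωB97M-V/def2-TZVP. Against the geometry's own level, the calculation finds that going from B3LYP-D3(BJ)/def2-SVP to PBE0-D3(BJ)/def2-SVP//B3LYP-D3(BJ)/def2-SVP, in electronic energy in the gas phase, raises the barrier by 2.6 kcal/mol. With another functional, going from B3LYP-D3(BJ)/def2-SVP to M06-2X/def2-SVP//B3LYP-D3(BJ)/def2-SVP, in electronic energy in the gas phase, raises the barrier by 9.2 kcal/mol. With the same functional and another basis, going from B3LYP-D3(BJ)/def2-SVP to M06-2X/def2-TZVP//B3LYP-D3(BJ)/def2-SVP, in electronic energy in the gas phase, raises the barrier by 8.1 kcal/mol.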